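The ring nitrogen of `CN1[CH2:4][CH:6]=[C:5](c2ccc(Br)cc2)[CH2:1]1` carries a methyl group and stands between two methylene carbons, C1 and C4. Next to C1 lies C5, which bears a para-bromophenyl group and is double-bonded to C6; next to C4 lies C6, which carries one hydrogen. As drawn, the step is `CN1[CH2:4][CH:6]=[C:5](c2ccc(Br)cc2)[CH2:1]1>>Cn1[cH:4][cH:6][c:5](-c2ccc(Br)cc2)[cH:1]1.[H][H]`. As drawn, from left to right, this step is a loss of dihydrogen from a five-membered ring (a 1,4-elimination across the ring).

The reactant is a dihydropyrrole, a ring with one carbon-carbon double bond and two methylene carbons. The product side holds two molecules: `Cn1[cH:4][cH:6][c:5](-c2ccc(Br)cc2)[cH:1]1`, a pyrrole with the methyl group on nitrogen and the para-bromophenyl group on C5, and `[H][H]`, dihydrogen. The one new bond is H4-H1, and it joins two hydrogens that started on separate carbons of the ring. Gone are H4-C4 and C1-H1. Each of these two carbons carries a single hydrogen on the product side. In the pyrrole ring written with alternating bonds, C4-C6 and C5-C1 rise to double bonds, and C6-C5 drops to a single bond.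

The comparison is of electronic energies in the gas phase; a reaction energy is the difference between the separate, relaxed molecules of the two sides; the geometries come from B3LYP-D3(BJ)/def2-SVP and stay the same at both levels. For this step the calculation gives a reaction energy of 2.6 kcal/mol at B3LYP/def2-SVP and of 4.5 kcal/mol at B3LYP-D3(BJ)/def2-SVP: the reaction energy shifts by +1.9 kcal/mol. In this class, with 210 steps counted, the same change of level shifts the reaction energy by +1.7 kcal/mol in the median, by +1.4 kcal/mol to +2.1 kcal/mol in eight of ten; this step is among those counted and lies inside that span. Given a further step of the class, its reaction energy at B3LYP/def2-SVP plus 1.7 kcal/mol stands for the one at B3LYP-D3(BJ)/def2-SVP, allowing 0.4 kcal/mol, that span's farthest reach from its median; such a margin covers the move from one level to the other and says nothing of the error left at the second. Applied to this step, the rule turns 2.6 kcal/mol into 4.3 kcal/mol (plus 1.7 kcal/mol); at B3LYP-D3(BJ)/def2-SVP the calculation gives 4.5 kcal/mol; 0.2 kcal/mol apart, inside the margin.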